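`C[Si:6](C)(C)[C:5](C#N)(C#N)[C:7]#[N:4]`

I start at C5. It carries Si6 and three cyano groups. One of those cyano groups is C7 with its nitrogen N4. Si6 carries three methyl groups. I write the step out: `C[Si:6](C)(C)[C:5](C#N)(C#N)[C:7]#[N:4]>>C[Si:6](C)(C)[N:4]=[C:7]=[C:5](C#N)C#N`. Si6-N4 forms and Si6-C5 breaks. C5-C7 rises to a double bond and C7-N4 drops to a double bond. The other two cyano groups stay on C5. The step drawn here, read from left to right, is a 1,3 shift of silicon from carbon to nitrogen in alpha-silyl nitriles.

Two questions are open: how high is the climb, and where does the step end? The forecaster reasoned that the cyano groups would leave the bond from silicon to C5 long and weak. It reasoned that negative charge on C5 would spread over the cyano groups. The forecaster thought silicon could sit between carbon and nitrogen with little penalty. It judged that the nitrogen end of a cyano group would be a good acceptor for silicon. All of this was expected to favour the shift.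

For the far end, the forecaster argued that the silicon-nitrogen bond formed should be stronger than the silicon-carbon bond broken. It reasoned that the two cyano groups on C5 would be conjugated with the cumulated double bonds. The forecaster judged the trade of one triple bond for two double bonds to be roughly neutral. On balance the step was expected to run clearly downhill.

Now I need a convention. The level is ωB97M-V/def2-TZVP//B3LYP-D3(BJ)/def2-SVP in the gas phase and the energies are given in electronic energy, unless something else is named; a barrier is counted from the reactant at its lowest located minimum.

I begin with the bare saddle point. The calculation finds a barrier in electronic energy above the reactant at its lowest located minimum at ωB97M-V/def2-TZVP//B3LYP-D3(BJ)/def2-SVP in the gas phase that comes to 33.8 kcal/mol. The blind forecast of 21.0 kcal/mol for the barrier in electronic energy above the reactant at its lowest located minimum at ωB97M-V/def2-TZVP//B3LYP-D3(BJ)/def2-SVP in the gas phase came out 12.8 kcal/mol too low.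

I go on to the next kind of energy and write down a barrier in electronic energy with zero-point energy above the reactant at its lowest located minimum at ωB97M-V/def2-TZVP//B3LYP-D3(BJ)/def2-SVP in the gas phase that comes to 33.2 kcal/mol. Then comes a barrier in enthalpy above the reactant at its lowest located minimum at ωB97M-V/def2-TZVP//B3LYP-D3(BJ)/def2-SVP in the gas phase that comes to 32.9 kcal/mol. I commit to a barrier in free energy (harmonic, 1 atm) above the reactant at its lowest located minimum at ωB97M-V/def2-TZVP//B3LYP-D3(BJ)/def2-SVP in the gas phase that comes to 32.6 kcal/mol. Treating the low modes differently leaves a barrier in free energy (low modes after Grimme, 1 atm) above the reactant at its lowest located minimum at ωB97M-V/def2-TZVP//B3LYP-D3(BJ)/def2-SVP in the gas phase that comes to 32.8 kcal/mol.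

The standard state of a free energy for dissolved species fixes a concentration, so that every species is counted at the same amount per volume. On that footing I note a barrier in free energy (harmonic, 1 M) above the reactant at its lowest located minimum at ωB97M-V/def2-TZVP//B3LYP-D3(BJ)/def2-SVP in the gas phase that comes to 32.6 kcal/mol. The other treatment ends on a barrier in free energy (low modes after Grimme, 1 M) above the reactant at its lowest located minimum at ωB97M-V/def2-TZVP//B3LYP-D3(BJ)/def2-SVP in the gas phase that comes to 32.8 kcal/mol.

Now the end of the step. The path closes with a reaction energy of -7.0 kcal/mol in electronic energy between the minima at the two ends of the path at ωB97M-V/def2-TZVP//B3LYP-D3(BJ)/def2-SVP in the gas phase. The separate molecules show a reaction energy of -7.0 kcal/mol in electronic energy between the separate, relaxed molecules of the two sides at ωB97M-V/def2-TZVP//B3LYP-D3(BJ)/def2-SVP in the gas phase. The geometry's own level has a reaction energy of -10.9 kcal/mol in electronic energy between the minima at the two ends of the path at B3LYP-D3(BJ)/def2-SVP in the gas phase. The blind forecast of -12.0 kcal/mol for the reaction energy in electronic energy between the separate, relaxed molecules of the two sides at ωB97M-V/def2-TZVP//B3LYP-D3(BJ)/def2-SVP in the gas phase came out 5.0 kcal/mol too low.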